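`C/[C:8](O)=[C:2](N)\[CH:6]=[CH:9]\C`

Before any energy is quoted, what has to happen to the bonds? One bond has to be made: C8-C9 forms, joining the two ends of the four-carbon chain C8, C2, C6, C9. Nothing is broken outright. In the reactant `C/[C:8](O)=[C:2](N)\[CH:6]=[CH:9]\C`, C8 bears a methyl and a hydroxyl group, C2 bears the amino group, and C9 bears a methyl group. In the product `C[C:8]1(O)[C:2](N)=[CH:6][CH:9]1C` the drawn double bonds have moved: C8-C2 drops to a single bond, C2-C6 rises to a double bond, and C6-C9 drops to a single bond. At the saddle point the reacting atoms form a ring of four atoms.

The whole step is `C/[C:8](O)=[C:2](N)\[CH:6]=[CH:9]\C>>C[C:8]1(O)[C:2](N)=[CH:6][CH:9]1C`. What must be known before a barrier means anything? The convention has to be fixed: what follows is electronic energy at B3LYP-D3(BJ)/def2-SVP in the gas phase wherever nothing else is named, with each barrier counted from the minimum at the reactant end of the path. The saddle point and the minima on both sides of it were optimised at B3LYP-D3(BJ)/def2-SVP, and every other level is a single point on those structures.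

Now the sceptic's questions. How does the barrier move when the dispersion term is taken away? How does it move when the level is changed, with the structures kept? And what does each level then give for the height itself?

The dispersion term comes first, and the calculation gives a plain reply: at B3LYP-D3(BJ)/def2-SVP, in electronic energy, the D3(BJ) dispersion term lowers the barrier, counted from the minimum at the reactant end of the path, by 1.2 kcal/mol.

Next in line is the change to M06-2X/def2-TZVP. According to the calculation, going from B3LYP-D3(BJ)/def2-SVP to M06-2X/def2-TZVP//B3LYP-D3(BJ)/def2-SVP, in electronic energy in the gas phase, raises the barrier, counted from the minimum at the reactant end of the path, by 2.7 kcal/mol.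

What of ωB97M-V/def2-TZVP, the remaining level? Here the calculation finds that going from B3LYP-D3(BJ)/def2-SVP to ωB97M-V/def2-TZVP//B3LYP-D3(BJ)/def2-SVP, in electronic energy in the gas phase, raises the barrier, counted from the minimum at the reactant end of the path, by 1.1 kcal/mol.

With the shifts told, the heights themselves can be asked for, in the same order of levels. As the calculation has it, keeping the structures of the saddle point and of the minima on both sides as B3LYP-D3(BJ)/def2-SVP gave them, the barrier in electronic energy above the minimum at the reactant end of the path in the gas phase is 35.7 kcal/mol at B3LYP-D3(BJ)/def2-SVP, 36.8 kcal/mol at B3LYP/def2-SVP, 38.4 kcal/mol at M06-2X/def2-TZVP and 36.7 kcal/mol at ωB97M-V/def2-TZVP.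

One question is left: where does the product end of the path lie relative to the reactant end? At the geometry's own level the calculation gives a reaction energy of 7.8 kcal/mol in electronic energy between the minima at the two ends of the path at B3LYP-D3(BJ)/def2-SVP in the gas phase. With the dispersion term left out it gives a reaction energy of 8.8 kcal/mol in electronic energy between the minima at the two ends of the path at B3LYP/def2-SVP//B3LYP-D3(BJ)/def2-SVP in the gas phase. The next level yields a reaction energy of 6.8 kcal/mol in electronic energy between the minima at the two ends of the path at M06-2X/def2-TZVP//B3LYP-D3(BJ)/def2-SVP in the gas phase. The remaining level yields a reaction energy of 4.7 kcal/mol in electronic energy between the minima at the two ends of the path at ωB97M-V/def2-TZVP//B3LYP-D3(BJ)/def2-SVP in the gas phase.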